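The five-membered ring of `N#C[c:9]1[cH:6][cH:7]o[cH:1]1` holds one oxygen, flanked by the carbons C1 and C7. A cyano group sits on C9, the neighbour of C1, and C6 lies between C9 and C7. In `[CH2:5]=[CH:8]/C(N)=[O+]/[B-](F)(F)F` the alkene C5-C8 ends in a methylene carbon, C5, while C8 carries an amide carbon whose oxygen is bound to a trifluoroborate unit and bears the formal positive charge. The product `N#C[C:9]1=[CH:6][C@@H:7]2[CH2:5][C@H:8](/C(N)=[O+]/[B-](F)(F)F)[C@H:1]1O2` has two new bonds: C7-C5 forms and C1-C8 forms in the same step. C6-C9 rises to a double bond, and C5-C8 drops to a single bond. The ring oxygen becomes a bridge between C1 and C7. The reacting atoms form a ring of six atoms at the transition state, which is endo and boron anti, with the amide carbonyl group s-cis to the alkene C5-C8.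

The forecaster reasoned that boron on the amide oxygen would pull electron density out of the alkene. It reasoned that the cyano group would weaken the ring as a donor. The ring was also expected to be reluctant to give up its cyclic stabilisation. The forecaster judged that the pull of the boron group should still keep the climb small. For the reaction energy the forecaster argued that two new single bonds should outweigh two lost pi bonds, but that the lost stabilisation of the ring and the tension of the bicycle should limit the release.

One convention comes before any energy: unless something else is named, an energy here is an electronic energy at ωB97M-V/def2-TZVP on geometries from B3LYP-D3(BJ)/def2-SVP in the gas phase, and a barrier is counted from the separated molecules. For the saddle point the calculation finds an 18.0 kcal/mol barrier in electronic energy above the separated molecules at ωB97M-V/def2-TZVP//B3LYP-D3(BJ)/def2-SVP in the gas phase. On the height of the climb, the blind forecast of 13.0 kcal/mol for the barrier in electronic energy above the separated molecules at ωB97M-V/def2-TZVP//B3LYP-D3(BJ)/def2-SVP in the gas phase lies 5.0 kcal/mol under the calculated value. Between the two sides lies a reaction energy of -12.1 kcal/mol in electronic energy between the separate, relaxed molecules of the two sides at ωB97M-V/def2-TZVP//B3LYP-D3(BJ)/def2-SVP in the gas phase. The blind forecast of -16.0 kcal/mol for the reaction energy in electronic energy between the separate, relaxed molecules of the two sides at ωB97M-V/def2-TZVP//B3LYP-D3(BJ)/def2-SVP in the gas phase lies 3.9 kcal/mol under the calculated value.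

The same saddle point has other barriers in other kinds of energy. Zero-point energy is the vibrational energy that a molecule keeps even in its lowest vibrational state. As for this correction, going from electronic energy to electronic energy with zero-point energy at B3LYP-D3(BJ)/def2-SVP in the gas phase raises the barrier, counted from the separated molecules, by 1.2 kcal/mol. For the thermal step, going from electronic energy to enthalpy at B3LYP-D3(BJ)/def2-SVP in the gas phase moves the barrier, counted from the separated molecules, by 0.5 kcal/mol, which counts as about the same. With the entropy term included, going from electronic energy to free energy (harmonic, 1 atm) at B3LYP-D3(BJ)/def2-SVP in the gas phase raises the barrier, counted from the separated molecules, by 15.3 kcal/mol. Treating the low modes separately leads to a 33.8 kcal/mol barrier in free energy (low modes after Grimme, 1 atm) above the separated molecules at ωB97M-V/def2-TZVP//B3LYP-D3(BJ)/def2-SVP in the gas phase. Changing the standard state leaves a 31.9 kcal/mol barrier in free energy (low modes after Grimme, 1 M) above the separated molecules at ωB97M-V/def2-TZVP//B3LYP-D3(BJ)/def2-SVP in the gas phase.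

The second choice is the starting point of the count. The two partners can first form a complex, and from that zero the optimised structures yield a 28.9 kcal/mol barrier in electronic energy above the complex of the two partners at ωB97M-V/def2-TZVP//B3LYP-D3(BJ)/def2-SVP in the gas phase. In free energy the same zero belongs to a 31.1 kcal/mol barrier in free energy (low modes after Grimme, 1 atm) above the complex of the two partners at ωB97M-V/def2-TZVP//B3LYP-D3(BJ)/def2-SVP in the gas phase.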